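Notes for later. What the forecaster could see: the structures, the bonds that change, and what was being asked. What it could not see: any number from the calculation, neither an energy nor a length.

The step as drawn: `N1(Cc2ccc(-n3cccn3)cc2)c2c(O[C@@H](C1)C(N[C@@H]1[C:1]([O:8][CH2:3][CH:5]=[CH2:6])=[CH:2]CCC1)=O)cccc2>>C(c1ccc(cc1)-n1cccn1)N1c2ccccc2O[C@H](C(N[C@@H]2[C:1](=[O:8])[C@H:2](CCC2)[CH2:6][CH:5]=[CH2:3])=O)C1`. The reaction is the Claisen rearrangement of an allyl enol ether.

Reading the drawing, the reactant has a six-membered carbon ring with a double bond between C1 and C2. C1 has two ring neighbours: C2 and the carbon that bears the amide nitrogen. O8 sits on C1 and joins it to the chain C3, C5, C6, whose double bond lies between C5 and C6. One bond forms, C6-C2, and one breaks, C3-O8. In the reactant the double bonds of this part are C1-C2 and C6-C5; in the product they are O8-C1 and C5-C3. The product is a ring ketone, and its C2 carries the chain through C6. The amide also bears a fused ring system with a pyrazole on its benzyl group.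

Now the forecaster's reasoning. The forecaster judged that donor substitution at C1 should stabilise a polarised transition state. The ring should hold the enol double bond in a suitable geometry. It reasoned that the nitrogen next to C1 should slightly reduce the donor push. The amide hydrogen might form a weak contact to O8 in the reactant, which would offset part of the gain. The forecaster assumed that the fused ring portion was a spectator. On balance it expected a barrier slightly below that of the unsubstituted parent system.

For the geometry, the forecaster pictured a transition state like a loosely bound allyl and oxoallyl pair. It expected C3-O8 to be stretched well beyond its normal length. The forming bond C6-C2 should remain far from bonded. The forecaster expected bond breaking to run ahead of bond making.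

Then the calculation. OrbMol v2 (a neural network potential) yielded both geometries and energies. For the energies, barriers count from the starting minimum, as gas-phase electronic energy.

This step comes out with a barrier that comes to 31.0 kcal/mol. The blind guess of 28.0 kcal/mol for the barrier turned out 3.0 kcal/mol too low. The step also carries a reaction energy that comes to -19.2 kcal/mol between the minima at either end. The path was traced from one initial conformer.

Now the geometry. The bond orders are Wiberg's, taken from GFN2-xTB. The reactant has C3-O8 of length 1.44 Å at the path's start. The saddle point has C3-O8 with a bond order of 0.45 at the transition state and a C3-O8 distance of 1.89 Å at the transition state. The forecast of 1.95 Å for C3-O8 turned out 0.06 Å too long.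

Next, the bonds that are double on one side only. The saddle point shows C1-C2 with a bond order of 1.45 and O8-C1 with a bond order of 1.38. Beside them stand C5-C3 with a bond order of 1.37 and C6-C5 with a bond order of 1.55.

That leaves the new bond. The product has a C6-C2 length of 1.54 Å at the path's product end. The saddle point has C6-C2 with a bond order of 0.32 at the saddle point and a C6-C2 distance of 2.24 Å at the transition state. The guess of 2.35 Å for C6-C2 lay 0.11 Å too long. The potential approximates ωB97M-V/def2-TZVPD. The energy of the saddle point was lowered by three tenths of a kcal/mol, a shift fitted to DFT on related steps.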